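Start with what the drawing shows you: `Cl[C:3]1=[CH:4][CH:8]=[CH:9]CC1.O=[N+]([O-])[C:6]#[C:5]C(F)(F)F>>O=[N+]([O-])[C:6]1=[C:5](C(F)(F)F)[C@@:3]2(Cl)CC[C@@H:9]1[CH:8]=[CH:4]2`. What sits on the reacting atoms? C3 carries a chlorine, while C9 carries a hydrogen and stands next to a ring methylene. Across from them, C5 carries the trifluoromethyl group and C6 the nitro group. Two bonds form, C3-C5 and C9-C6. C4-C8 rises to a double bond, C3-C4 and C8-C9 each drop to a single bond, and the triple bond C5-C6 ends up double as drawn. As drawn, from left to right, this step is a Diels-Alder reaction with an alkyne as the dienophile.

What would you guess from these structures alone? The forecaster reasoned that the nitro and trifluoromethyl groups made the alkyne very electron-poor. It expected a diene held fixed by its ring to react more readily than unactivated partners. The forecaster thought that the chlorine would change little. Bringing the trifluoromethyl group up to the chlorine-bearing carbon should still add some cost. For the overall energy, the forecaster reasoned that two sigma bonds replacing two pi bonds should make the step strongly exothermic. It expected an alkyne to release more energy than an alkene would.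

So how high is the climb? The level is ωB97M-V/def2-TZVP//B3LYP-D3(BJ)/def2-SVP in the gas phase, the energies are given in electronic energy and a barrier is counted from the separated molecules, unless something else is named. On that footing, the step has to pass a barrier of 9.5 kcal/mol in electronic energy above the separated molecules at ωB97M-V/def2-TZVP//B3LYP-D3(BJ)/def2-SVP in the gas phase. The blind forecast of 17.0 kcal/mol for the barrier in electronic energy above the separated molecules at ωB97M-V/def2-TZVP//B3LYP-D3(BJ)/def2-SVP in the gas phase turned out 7.5 kcal/mol too high.

Now keep those geometries and change the method: what happens? The barrier in electronic energy above the separated molecules in the gas phase, always with the saddle point and the minima on both sides as optimised at B3LYP-D3(BJ)/def2-SVP, comes to 2.6 kcal/mol at B3LYP-D3(BJ)/def2-SVP, 14.2 kcal/mol at B3LYP/6-31G(d), 6.8 kcal/mol at M06-2X/6-31G(d), 2.2 kcal/mol at PBE0-D3(BJ)/def2-SVP and 9.5 kcal/mol at ωB97M-V/def2-TZVP. How far does each value move from the level of the geometries? From B3LYP-D3(BJ)/def2-SVP to B3LYP/6-31G(d)//B3LYP-D3(BJ)/def2-SVP the barrier, counted from the separated molecules, rises by 11.6 kcal/mol; both barriers are in electronic energy in the gas phase. Next, from B3LYP-D3(BJ)/def2-SVP to M06-2X/6-31G(d)//B3LYP-D3(BJ)/def2-SVP the barrier, counted from the separated molecules, rises by 4.2 kcal/mol; both barriers are in electronic energy in the gas phase. And from B3LYP-D3(BJ)/def2-SVP to PBE0-D3(BJ)/def2-SVP//B3LYP-D3(BJ)/def2-SVP the barrier, counted from the separated molecules, moves by 0.4 kcal/mol: the two values count as about the same; both barriers are in electronic energy in the gas phase.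

Where does the step lead? The path ends with a reaction energy that comes to -62.5 kcal/mol in electronic energy between the minima at the two ends of the path at ωB97M-V/def2-TZVP//B3LYP-D3(BJ)/def2-SVP in the gas phase. A second value is a reaction energy that comes to -58.1 kcal/mol in electronic energy between the minima at the two ends of the path at B3LYP-D3(BJ)/def2-SVP in the gas phase. A third value is a reaction energy that comes to -69.2 kcal/mol in electronic energy between the separate, relaxed molecules of the two sides at ωB97M-V/def2-TZVP//B3LYP-D3(BJ)/def2-SVP in the gas phase. The blind forecast of -45.0 kcal/mol for the reaction energy in electronic energy between the separate, relaxed molecules of the two sides at ωB97M-V/def2-TZVP//B3LYP-D3(BJ)/def2-SVP in the gas phase turned out 24.2 kcal/mol too high.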